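`[CH2:8]=[O+:6][O-:2].N#Cc1ccc([CH:7]=[CH2:3])cc1>>N#Cc1ccc([C@H:7]2[O:2][O:6][CH2:8][CH2:3]2)cc1`

`[CH2:8]=[O+:6][O-:2].c1coc([CH:7]=[CH2:3])c1>>c1coc([C@H:7]2[O:2][O:6][CH2:8][CH2:3]2)c1`

One class holds both reactions shown: taken from left to right as drawn, either one is a 1,3-dipolar cycloaddition of a carbonyl oxide to an alkene.

The 4-cyanophenyl member and the 2-furyl member have the same carbonyl oxide on the left-hand side: C8 is double-bonded to O6, and O6, with a formal positive charge, is bonded to O2, with a formal negative charge. Beside it stands an alkene whose C3 is a terminal methylene and whose C7 bears one hydrogen and the group that varies. The right-hand side of each member is one neutral molecule with a five-membered ring of three carbons and two oxygens. That ring runs from C7 through O2, O6, C8 and C3 back to C7. Two bonds are new on the right-hand side: C8-C3 and O2-C7. C8-O6 drops to a single bond, C3-C7 drops to a single bond, and the formal charges on O6 and O2 are gone. The one group that is changed stands directly on C7, an atom whose bonds change: on the alkene carbon on the left-hand side, and on the ring carbon bonded to O2 on the right-hand side. In the 4-cyanophenyl member it is a benzene ring with the cyano group at the position opposite the carbon bonded to C7. In the 2-furyl member it is a furan ring, bonded to C7 through the carbon next to the ring oxygen.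

Neither the kind of energy nor the medium changes: each number is an electronic reaction energy in the gas phase; right-hand side less left-hand side, taken between the separate, relaxed molecules of the two sides: that is either member's reaction energy; the four numbers rest on the structures optimised at B3LYP-D3(BJ)/def2-SVP; lower means further towards the negative; at 1.0 kcal/mol or less apart, two reaction energies are too close to call.

Taken at B3LYP/def2-SVP, the reaction energy is -61.3 kcal/mol in the 4-cyanophenyl member's case and -58.8 kcal/mol in the 2-furyl member's, so that the 4-cyanophenyl member lies 2.5 kcal/mol lower.

At B3LYP-D3(BJ)/def2-SVP the reaction energy of the 4-cyanophenyl member is -65.8 kcal/mol and that of the 2-furyl member -62.8 kcal/mol; the 4-cyanophenyl member's reaction energy is the lower of the two, by 3.0 kcal/mol.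

The difference, the 2-furyl member's reaction energy less the 4-cyanophenyl member's, is what a formal exchange would cost or give: the 2-furyl member's reaction forwards together with the 4-cyanophenyl member's backwards.

Putting B3LYP-D3(BJ)/def2-SVP in place of B3LYP/def2-SVP shifts the 4-cyanophenyl member's reaction energy by -4.5 kcal/mol and the 2-furyl member's by -4.0 kcal/mol; with its sign, the difference is +2.5 kcal/mol before and +3.0 kcal/mol after the change, 0.5 kcal/mol apart.

From 175 reactions of this class 196 pairs were formed and counted: a reaction energy shifts by 5.0 kcal/mol in the median, a difference by 0.3 kcal/mol (sizes only); eight in ten differences change by 0.7 kcal/mol at most; a lower member can be named at B3LYP/def2-SVP in 127 pairs: at B3LYP-D3(BJ)/def2-SVP the same member is lower in 123, the other in none, and the call is too close in 4; this pair is part of that count.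

For one more pair from the class, take the difference at B3LYP-D3(BJ)/def2-SVP to be its value at B3LYP/def2-SVP: within 0.7 kcal/mol of that value eight times out of ten; the ranking is kept in 123 of 127 ranked pairs; for a single reaction energy the median shift is 5.0 kcal/mol, two times the difference's 0.3 kcal/mol or more; the 0.7 kcal/mol reflects how the differences scatter, not how accurate either level is.

This pair's own difference changes by 0.5 kcal/mol between the two settings, within the rule's 0.7 kcal/mol; at B3LYP/def2-SVP as at B3LYP-D3(BJ)/def2-SVP, the lower reaction energy belongs to the 4-cyanophenyl member.

How often such an estimate holds was counted on some computed cases of the class; for further cases it may hold less often.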